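How does this sulfonyl azide add across this ethoxy alkyne, and which atom ends up bonded to which?

Let us begin with what both paths share: the azide `CS(=O)(=O)[N:6]=[N+:5]=[N-:3]` and the alkyne `CCO[C:9]#[CH:7]`. Read the azide as a chain of three nitrogens: N6 carries the sulfonyl group, N5 stands in the middle, and N3 is the bare terminal atom. The alkyne has two carbons: C9 carries the ethoxy group and C7 carries the hydrogen. Two new bonds form on each path, and a five-membered ring closes. What differs is the pairing of the ends.

Take the reaction drawn as `CS(=O)(=O)[N:6]=[N+:5]=[N-:3].CCO[C:9]#[CH:7]>>CCO[c:9]1[n:6](S(C)(=O)=O)[n:5][n:3][cH:7]1`. This is the substituted carbon at substituted nitrogen path: N6-C9 forms and N3-C7 forms, giving `CCO[c:9]1[cH:7][n:3][n:5][n:6]1S(C)(=O)=O`, where the ring carbon with the ethoxy group stands right next to the nitrogen with the sulfonyl group. The substituted carbon at terminal nitrogen path pairs the ends the other way round: N6-C7 forms and N3-C9 forms, giving `CCO[c:9]1[cH:7][n:6](S(C)(=O)=O)[n:5][n:3]1`, where the ring carbon with the ethoxy group stands next to N3 and the ring carbon with the hydrogen stands next to the nitrogen with the sulfonyl group.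

Before we follow them, a word on terms: by bond order is meant the Wiberg bond order in the IAO basis, by charge the IAO charge, at B3LYP-D3(BJ)/def2-SVP. Now the questions, one at a time. How far apart are the reacting atoms at each transition state, and which new bond has come further? How high is each barrier? And what do the charges on the reacting atoms look like at each transition state?

Take the substituted carbon at substituted nitrogen path. At its saddle point the reacting atoms form a ring of five atoms. The optimised structure has N6-C9 at 2.60 Å and N3-C7 at 2.00 Å at the transition state of the substituted carbon at substituted nitrogen path. On the question of progress, N3-C7 is further along than N6-C9 at the transition state of the substituted carbon at substituted nitrogen path.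

Now the substituted carbon at terminal nitrogen path. Its computed saddle point shows N6-C7 at 2.17 Å and N3-C9 at 2.26 Å at the transition state of the substituted carbon at terminal nitrogen path. On the same question, N6-C7 and N3-C9 are about equally far along at the transition state of the substituted carbon at terminal nitrogen path. And where do these saddle points stand along their paths? The transition state is early in both paths.

Time for the energies. Energies are given in electronic energy at ωB97M-V/def2-TZVP//B3LYP-D3(BJ)/def2-SVP in the gas phase and a barrier is counted from the separated molecules, unless something else is named. In the calculation, from the substituted carbon at substituted nitrogen path to the substituted carbon at terminal nitrogen path the barrier in electronic energy above the separated molecules at ωB97M-V/def2-TZVP//B3LYP-D3(BJ)/def2-SVP in the gas phase goes up by 8.2 kcal/mol, from 14.3 kcal/mol to 22.5 kcal/mol. With both barriers in hand, the substituted carbon at substituted nitrogen path is favoured over the substituted carbon at terminal nitrogen path, of the paths computed. A second pair of barriers belongs beside these: the barrier in electronic energy above the separated molecules at B3LYP-D3(BJ)/def2-SVP in the gas phase on the substituted carbon at terminal nitrogen path, 15.0 kcal/mol, is higher than that on the substituted carbon at substituted nitrogen path, 5.9 kcal/mol. The computed products come in as well: the reaction energy in electronic energy between the separate, relaxed molecules of the two sides at ωB97M-V/def2-TZVP//B3LYP-D3(BJ)/def2-SVP in the gas phase on the substituted carbon at terminal nitrogen path, -73.3 kcal/mol, is lower than that on the substituted carbon at substituted nitrogen path, -68.1 kcal/mol.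

Last, the charges at the transition states. Start at N3: the charge on N3 at the transition state of the substituted carbon at substituted nitrogen path, -0.10 e, is more positive than that at the transition state of the substituted carbon at terminal nitrogen path, -0.14 e. Then N6: the charge on N6 at the transition state of the substituted carbon at terminal nitrogen path, -0.44 e, is more positive than that at the transition state of the substituted carbon at substituted nitrogen path, -0.55 e. C9 and C7 carry 0.23 e on C9 at the transition state of the substituted carbon at substituted nitrogen path and -0.29 e on C7. The same two atoms carry 0.14 e on C9 at the transition state of the substituted carbon at terminal nitrogen path and -0.26 e on C7. Does the charge on N6 at the transition state go along with the barrier here? In this pair the lower barrier in electronic energy above the separated molecules at ωB97M-V/def2-TZVP//B3LYP-D3(BJ)/def2-SVP in the gas phase goes with the more negative charge on N6 at the transition state.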